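Let us begin at the reactant end of the path, with both molecules as they stand on the left of this step: `C[Se:3]c1cccnc1.C1CC1[C:2](=[O:9])[O:4][OH:6]>>C[Se@@:3](c1cccnc1)=[O:6].C1CC1[C:2]([OH:9])=[O:4]`. The step drawn here, read from left to right, is an oxidation of a selenide to the selenoxide by a peracid.

Take a moment with the labels; you will need them all. The selenide carries a methyl group and a six-membered ring with one nitrogen on its selenium atom. The peracid carries a three-membered carbon ring. That ring is bound to C2. C2 bears O9 through a double bond and O4 through a single bond; O4 is joined to O6, and O6 holds H6.

Now compare the two sides of the arrow. Se3-O6 forms, and H6-O9 forms. O6-O4 breaks, and O6-H6 breaks. That makes two bonds that form and two that break. On the right, O6 stands on Se3 and the former H6 stands on O9. Around C2 the drawing changes as well: C2-O9 drops to a single bond, and O4-C2 rises to a double bond. Se3 keeps its methyl group and its ring on both sides.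

So the drawing tells you which bonds change. It leaves the heights and the timing open, and for those we turn to the calculation. The setting, unless another is named: electronic energy, B3LYP-D3(BJ)/def2-SVP, the gas phase, with a barrier measured from the complex of the two partners. Bond orders are Wiberg bond orders in the IAO basis.

Follow me along the path now. Put your finger on Se3, O6 and H6: once 1% of the stretch of the path in which the bonds change lies behind, the electronic energy at B3LYP-D3(BJ)/def2-SVP in the gas phase has come to 9.0 kcal/mol above the complex of the two partners; Se3-O6 measures 2.65 Å (bond order 0.09), H6-O9 measures 1.80 Å (0.09), O6-H6 measures 0.99 Å (0.75), O6-O4 measures 1.47 Å (0.90).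

Where does the transition state lie? The transition state is reached at 37% of the stretch of the path in which the bonds change. How far have the bonds come there? The four forming and breaking bonds have made 24% of their change in bond order at the transition state, on average: by that measure (under 40% early, over 60% late) it is early; where it lies on the way, in per cent of the stretch, is another measure. And how high is that point? The calculation gives a barrier of 13.6 kcal/mol at B3LYP-D3(BJ)/def2-SVP in the gas phase, in electronic energy, above the complex of the two partners. Right beside it stands a barrier of 21.3 kcal/mol at ωB97M-V/def2-TZVP//B3LYP-D3(BJ)/def2-SVP in the gas phase, in electronic energy, above the complex of the two partners.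

Do the bonds change together or one after the other? Along the path Se3-O6 changes before O6-H6, and along the path O6-H6 lags behind O6-O4. Along the path H6-O9 and O6-H6 change together. You can place Se3-O6 and O6-O4 on the stretch as well: Se3-O6 reaches half of its change at 51% of the stretch of the path in which the bonds change, and O6-O4 reaches half of its change at 43% of that stretch. The path runs in one stage.

Now go to H6 and O9, and keep O6 in view: once 99% of the stretch of the path in which the bonds change lies behind, the electronic energy at B3LYP-D3(BJ)/def2-SVP in the gas phase has come to 8.2 kcal/mol below the complex of the two partners; Se3-O6 measures 1.79 Å (bond order 1.04), H6-O9 measures 1.10 Å (0.60), O6-H6 measures 1.46 Å (0.26), O6-O4 measures 2.33 Å (0.04). At 99% of that stretch the path is not yet at its end: the energy there lies 24.4 kcal/mol above the minimum at the product end of the path. Over the whole path the calculation finds a -32.6 kcal/mol reaction energy at B3LYP-D3(BJ)/def2-SVP in the gas phase, in electronic energy, between the minima at the two ends of the path.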